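`O=[C:6]=[CH:3]Cl.C1CO[CH:4]=[CH:1]C1`

Bonds to make: C3-C1 and C6-C4, in `O=[C:6]=[CH:3]Cl.C1CO[CH:4]=[CH:1]C1>>O=[C:6]1[C@H:3](Cl)[C@H:1]2CCCO[C@@H:4]12`. Nothing is cut outright here. C3-C6 drops to a single bond, and C4-C1 drops to a single bond. The step drawn here, read from left to right, is a [2+2] cycloaddition of a ketene with an alkene to a cyclobutanone.

Take the left-hand molecule atom by atom. It is the ketene: an oxygen doubly bonded to C6, and C6 doubly bonded to C3. C6 carries no hydrogen and no substituent. C3 carries one hydrogen and one chlorine, so a halogen sits directly on a reacting atom. The right-hand molecule is a six-membered ring built from one oxygen, three methylene groups and the two alkene carbons, C4 and C1. C4 carries one hydrogen and is bonded directly to the ring oxygen. C1 carries one hydrogen and is bonded to a methylene group of the ring. So the two alkene ends differ as drawn: one has an oxygen on it, the other a carbon.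

Now the pairing in the product. C6, the ketene carbon joined to oxygen, is bonded to C4, the alkene carbon joined to the ring oxygen. C3, the ketene carbon bearing chlorine, is bonded to C1, the alkene carbon joined to the methylene group. Walk the drawn product: C6, C3, C1, C4, back to C6. That makes a ring of four carbons. C6 keeps its carbon-oxygen double bond, which is the ketone of the cyclobutanone. C3 now has chlorine, hydrogen, C6 and C1 as its neighbours. C4 has the ring oxygen, hydrogen, C1 and C6. C1 has hydrogen, the methylene group, C3 and C4. The six-membered ring is still there in the product, and it shares the bond between C4 and C1 with the four-membered ring. Three stereocentres are drawn in the product: C3, C1 and C4. Every atom of both molecules ends up in the one product.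

At B3LYP-D3(BJ)/def2-SVP in the gas phase: electronic energies, counted from the complex of the two partners; a bond's progress is the share made of its change in Wiberg bond order between the path's two ends. The step has a barrier of 25.1 kcal/mol and a reaction energy of -20.1 kcal/mol. The saddle point in numbers: C3-C1 2.57 Å (bond order 0.26) and C6-C4 1.74 Å (bond order 0.60). There the two forming bonds have come 46% of their way on the mean; in its class, 53 steps computed alike, the median is 41% and eight of ten lie between 26% and 49%: this step lies inside that span. Up to a reaction energy of -28.4 kcal/mol, their median, these steps make up the more downhill half, with saddle points at a median of 30%; the other half at 47%: in this class the bonds have come less far at the saddle points of the more downhill steps; this step is of the less downhill half. Three classes computed alike, in the order of their median reaction energies, each with that median and with the median of how far the bonds have come at its saddle points: 45 steps of the kind an addition of a singlet carbene to an alkyne (a cyclopropene forms): -66.8 kcal/mol, 26%; this step's own class, 53 steps: -28.4 kcal/mol, 41%; 67 steps of the kind a [1,7]-sigmatropic hydrogen shift: -3.7 kcal/mol, 49%. In 0 of every 100 steps of this step's class the bond that stands in C3-C1's place is further along at the saddle point than the one in C6-C4's, in 100 the other way round; in 0 the two are level or no call can be made; in this step C6-C4 is the further along.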